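The forecaster thought first of the atom that would have to move. The step as drawn is `O=C[C:1]1([C:4](=O)[N:3]=[N+:7]=[N-:6])CC1>>[N:6]#[N:7].O=C[C:1]1([N:3]=[C:4]=O)CC1`. The step drawn here, read from left to right, is a Curtius rearrangement. On the left, C1 is a carbon of a three-membered ring, and it bears a formyl group and the acyl azide carbon C4. On the right, C1 is bonded to N3 of an isocyanate, and dinitrogen stands apart. What must change can be read from the drawing: C1-C4 breaks, C1-N3 forms and N3-N7 breaks.

Which atom would travel, and how easily? The forecaster pictured C1 sliding from C4 onto N3 in one motion with the loss of dinitrogen. The forecaster reasoned that a cyclopropane carbon should migrate readily, in the mistaken belief that its bent ring bonds would stabilise a partly cationic C1; such bonds stabilise a cation on a carbon attached to the ring, not on a ring carbon. It thought that the formyl group on C1 would weaken that supposed help slightly. The forecaster assumed that these effects would roughly cancel, and that the barrier would sit near the usual value for an alkyl acyl azide. How would the bonds stand at the top of that barrier? The forecaster expected loss of nitrogen to run somewhat ahead of the migration. N3-N7 would be stretched well beyond its starting length, and C1-N3 would be only partly made. The forecaster concluded that the transition state would be central overall.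

Each of these claims needs its own number, and the barrier is the one to ask for at the outset. What follows is free energy (low modes after Grimme, 1 M) at ωB97M-V/def2-TZVP on geometries from B3LYP-D3(BJ)/def2-SVP in the gas phase wherever nothing else is named, with each barrier counted from the minimum at the reactant end of the path. How high is the climb? The calculation gives a 27.7 kcal/mol barrier in free energy (low modes after Grimme, 1 M) above the minimum at the reactant end of the path at ωB97M-V/def2-TZVP//B3LYP-D3(BJ)/def2-SVP in the gas phase. The blind forecast of 27.0 kcal/mol for the barrier in free energy (low modes after Grimme, 1 M) above the minimum at the reactant end of the path at ωB97M-V/def2-TZVP//B3LYP-D3(BJ)/def2-SVP in the gas phase lies 0.7 kcal/mol under the calculated value and counts as a hit. And what does the step release overall? Its balance stands at a reaction energy of -56.4 kcal/mol in free energy (low modes after Grimme, 1 M) between the minima at the two ends of the path at ωB97M-V/def2-TZVP//B3LYP-D3(BJ)/def2-SVP in the gas phase.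

Is there one barrier to worry about, or several? The path has a single stage, and the calculation locates a single imaginary frequency of 555i cm-1.

The geometry comes next. Take the bond to the departing nitrogen: the optimised structures have an N3-N7 distance of 1.24 Å at the reactant end of the path and an N3-N7 distance of 1.80 Å at the transition state. The forecast of 1.65 Å for N3-N7 is 0.15 Å shorter than the calculated value and counts as a hit. What about the new bond? Its computed values are a C1-N3 distance of 1.41 Å at the product end of the path and a C1-N3 distance of 2.12 Å at the transition state. The forecast of 2.02 Å for C1-N3 is 0.10 Å shorter than the calculated value and counts as a hit. That leaves the bond that C1 gives up, for which the calculation has a C1-C4 distance of 1.49 Å at the reactant end of the path and a C1-C4 distance of 1.57 Å at the transition state.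

A distance needs a scale before it can be read. The charges are IAO charges and the bond orders are of Wiberg's kind, in the IAO basis, at B3LYP-D3(BJ)/def2-SVP. Does charge move as well? The nitrogen that leaves shows N7 with a charge of 0.36 e at the reactant end of the path and N7 with a charge of 0.14 e at the transition state. Its neighbour shows N3 with a charge of -0.32 e at the reactant end of the path and N3 with a charge of -0.25 e at the transition state. Two further bonds change in order, and the same structure carries C4-N3 with a bond order of 1.42 and N7-N6 with a bond order of 2.88.

How is the motion across the barrier shared out? N3-N7 makes up 68% of the stretching of the three forming and breaking bonds in the imaginary mode, C1-N3 makes up 29% of the stretching of the three forming and breaking bonds in the imaginary mode, and C1-C4 makes up 2% of the stretching of the three forming and breaking bonds in the imaginary mode. And the sequence along the path? Along the path C1-N3 lags behind N3-N7, and along the path C1-C4 lags behind N3-N7. Along the path C1-C4 and C1-N3 change together.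

Which bond has moved the furthest by the top? N3-N7 has covered 67% of the way to its product bond order at the transition state, and C1-N3 has covered 17% of the way to its product bond order. C1-C4 has covered 22% of the way to its product bond order. What, then, of the look of the whole structure? On average the three forming and breaking bonds stand at 35% of their change in bond order. The blind forecast that the transition state would be central does not hold: the saddle point is early.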